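`CC(=O)/[CH:1]=[N+:8](/C)[O-:6].N#CC[CH:9]=[CH2:5]`

The bonds change in a ring of five reacting atoms at the saddle point, C1, N8, O6, C9 and C5, and the reaction as drawn is `CC(=O)/[CH:1]=[N+:8](/C)[O-:6].N#CC[CH:9]=[CH2:5]>>CC(=O)[C@@H:1]1[N:8](C)[O:6][C@@H:9](CC#N)[CH2:5]1`.

As drawn, from left to right, this step is a 1,3-dipolar cycloaddition of a nitrone to an alkene.

One molecule is the nitrone: C1 carries a hydrogen and an acetyl group and is double-bonded to N8, N8 carries a methyl group and the formal positive charge, and O6, bonded to N8, carries the formal negative charge. The other is a terminal alkene with a cyano group at the end of its side chain: C5 is the methylene end, and C9 carries a hydrogen and the cyanomethyl group.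

Two bonds form. C1-C5 joins the nitrone carbon to the methylene end, and O6-C9 joins the nitrone oxygen to the substituted alkene carbon. C1-N8 drops to a single bond, and so does C5-C9.

The product has a new saturated ring with nitrogen and oxygen as neighbours, and it carries no formal charges. C1 and C9 are now drawn as stereocentres. The saddle point is endo, with cyanomethyl as the reference group, and s-trans at the carbonyl group on C1.

Measured from the separated molecules, the two barriers share one level, B3LYP-D3(BJ)/def2-SVP in the gas phase, which also gave geometries and harmonic frequencies; in this class two molecules meet at the saddle point.

The energy that vibrations keep at absolute zero, the zero-point energy, differs between starting point and saddle point: that difference is added to the electronic barrier.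

+1.4 kcal/mol: that is the correction of this step, whose barrier is 7.2 kcal/mol in electronic energy and 8.6 kcal/mol with zero-point energy.

319 steps of the class are counted: their median correction is +1.6 kcal/mol, and four of five run from +1.2 kcal/mol to +1.9 kcal/mol; this step's correction lies inside that range.

With only the electronic barrier of a further step in hand: add 1.6 kcal/mol, keep 0.4 kcal/mol as margin; at least four of five counted steps lay inside.

On this step the rule predicts 8.8 kcal/mol, the calculation finds 8.6 kcal/mol, 0.2 kcal/mol away, inside the margin.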